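The bonds to be made and broken in `CCCC(C)(C)[C:6]#[CH:5].Cl[B:3](Cl)[Cl:9]>>CCCC(C)(C)/[C:6](=[CH:5]/[Cl:9])[B:3](Cl)Cl` are three: C6-B3 and C5-Cl9 form, and B3-Cl9 breaks. As drawn, from left to right, this step is a haloboration of an alkyne, boron and the halogen adding to one side over four centres. One partner is a terminal alkyne, `[CH:5]#[C:6]C(C)(C)CCC`. Its end carbon C5 carries one hydrogen, and its inner carbon C6 carries a quaternary carbon with two methyl groups and a propyl chain. The other partner is boron trichloride, `Cl[B:3](Cl)[Cl:9]`, in which B3 has three chlorine atoms and three bonds; Cl9 is one of these chlorines. The triple bond C6-C5 drops to a double bond. The product, `CCCC(C)(C)/[C:6](=[CH:5]/[Cl:9])[B:3](Cl)Cl`, is an alkene: C6 now bears the dichloroboryl group and the quaternary carbon, and C5 bears Cl9 and its hydrogen. Across the new double bond, Cl9 and B3 stand cis as drawn. Gas phase, electronic energies, barriers from the separated molecules; the geometries come from B3LYP-D3(BJ)/def2-SVP. The barrier of this step: 20.2 kcal/mol at M06-2X/def2-TZVP; 17.8 kcal/mol at ωB97M-V/def2-TZVP; the move, -2.4 kcal/mol. The 53 steps of its class computed alike show -2.4 kcal/mol in the median for that change, eight of ten between -3.1 kcal/mol and -1.9 kcal/mol: this step lies inside that span. What carries over to a next step computed alike is the barrier at M06-2X/def2-TZVP plus the class's median, with an allowance of 0.7 kcal/mol, as an estimate of the barrier at ωB97M-V/def2-TZVP: the sum lay that near in eight of ten or more of the steps counted. Left as it stands, this step's 20.2 kcal/mol at M06-2X/def2-TZVP lies 2.4 kcal/mol from its barrier at ωB97M-V/def2-TZVP; the class's median added gives a sum of 17.8 kcal/mol, 0.0 kcal/mol away: within the allowance. This step is itself among the 53 steps counted.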